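`CC(C)Cc1ccc[c:9]([N+:7]#[C-:8])c1`

Here you have a benzene ring carrying two groups, and the reacting atoms are the ring carbon C9 and the two atoms of the group on it: `CC(C)Cc1ccc[c:9]([N+:7]#[C-:8])c1>>CC(C)Cc1ccc[c:9]([C:8]#[N:7])c1`. As drawn, from left to right, this step is a rearrangement of an isocyanide to a nitrile.

What is the molecule on the left? It is an aryl isocyanide. Ring carbon C9 carries N7, a triple bond joins N7 to the terminal carbon C8, and the drawing puts a formal plus charge on N7 and a formal minus charge on C8. What is the molecule on the right? It is a benzonitrile. Ring carbon C9 carries C8, a triple bond joins C8 to the terminal nitrogen N7, and neither atom bears a formal charge. Which bonds change? The C9-C8 bond is new on the product side, and the C9-N7 bond is gone. What else sits near the reacting atoms? C9 itself bears no hydrogen, and each of its two ring neighbours bears one. The isobutyl group stands on a ring carbon meta to C9, with one ring carbon between the two, and it is attached through its methylene carbon.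

Reaction energies are differences between the reactant and the product, each at its lowest located minimum; one set of geometries, optimised at B3LYP-D3(BJ)/def2-SVP, serves both levels; all energies are electronic energies in the gas phase. The reaction energy of this step is -19.3 kcal/mol at B3LYP-D3(BJ)/def2-SVP, -19.7 kcal/mol at ωB97M-V/def2-TZVP, a shift of -0.4 kcal/mol. Within the class, over 192 counted steps, the median shift is -0.5 kcal/mol, with eight of ten between -0.6 kcal/mol and -0.3 kcal/mol; this step is among those counted and lies inside that span. Given a further step of the class, take 0.5 kcal/mol off the value at B3LYP-D3(BJ)/def2-SVP, and the result estimates that step's reaction energy at ωB97M-V/def2-TZVP, give or take 0.2 kcal/mol (how far that span reaches from its median); such a margin covers the move from one level to the other and says nothing of the error left at the second. Worked on this step, -19.3 kcal/mol less 0.5 kcal/mol makes -19.8 kcal/mol; the calculation at ωB97M-V/def2-TZVP has -19.7 kcal/mol, a gap of 0.1 kcal/mol, inside the margin.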